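The forecaster thought first of an allyl group that wanders from the ring oxygen to the neighbouring ring carbon. The starting ether is `C=CCOc1cccc(CO)c1`, the product is the dienone `C=CC[C@H]1C=CC(CO)=CC1=O`, and with labels the step reads `OCc1c[c:11]([O:5][CH2:10][CH:8]=[CH2:1])[cH:9][cH:4][cH:3]1>>OCC1=C[C:11](=[O:5])[C@@H:9]([CH2:1][CH:8]=[CH2:10])[CH:4]=[CH:3]1`.

What can be read off the drawings? O5-C10 breaks and C9-C1 forms. C9 carries one hydrogen and the new allyl group in the product, the allyl double bond shifts from C1-C8 to C8-C10, and O5 ends as a carbonyl oxygen on C11. The hydroxymethyl group stands on a ring carbon that takes no part in these changes. Six labelled atoms, O5, C11, C9, C1, C8 and C10, make up the ring of the transition state, and its shape is a boat.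

How high should the barrier be? The forecaster reasoned that in the boat arrangement the allyl fragment would lie eclipsed over the ring carbons, and it reasoned that repulsion between the two fragments should push the barrier up. It expected a further cost from the ring giving up its benzene-like bonding. The hydroxymethyl group was expected to add only an inductive effect.

What lengths should the two partial bonds have? The forecaster argued that the growing carbonyl character at the oxygen should help the carbon-oxygen bond to break, so that this bond would be stretched only moderately. The new carbon-carbon bond was expected to be the longer of the two, with bond making trailing slightly after bond breaking. The forecaster judged both partial bonds to stand roughly midway between their end values, and it concluded that the transition state would be central.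

Now the calculation, geometry to begin with. The saddle point has a single imaginary frequency of 350i cm-1, and the path has a single stage. The optimised structure shows C9-C1 measuring 2.27 Å at the transition state, to be set beside C9-C1 measuring 1.56 Å at the product end of the path. For this forming bond, the blind forecast of 2.25 Å for C9-C1 at the transition state is 0.02 Å shorter than the calculated value and counts as a hit.

What of the ether bond? It starts as O5-C10 measuring 1.42 Å at the reactant end of the path and reaches the saddle point as O5-C10 measuring 2.20 Å at the transition state. The forecast of 1.97 Å for O5-C10 is 0.23 Å shorter than the calculated value.

How far have the two bonds come? A word on the measures used: charges are IAO charges and bond orders are Wiberg bond orders in the IAO basis, at B3LYP-D3(BJ)/def2-SVP. The computed structure has C9-C1 with a bond order of 0.34 at the transition state and O5-C10 with a bond order of 0.25. In terms of progress, C9-C1 has made 36% of its change in bond order, while O5-C10 has made 74% of its change in bond order. The calculation also finds that on average the two forming and breaking bonds stand at 55% of their change in bond order. On the place of the saddle point along the path, the blind forecast that the transition state would be central holds: the saddle point is central.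

The oxygen can be followed through its charge: a charge of -0.33 e on O5 at the reactant end of the path stands against a charge of -0.46 e on O5 at the transition state.

What does the climb cost? The convention comes before the number: energies are given in electronic energy at ωB97M-V/def2-TZVP//B3LYP-D3(BJ)/def2-SVP in the gas phase, unless something else is named, and a barrier is counted from the minimum at the reactant end of the path. The two minima are separated by a reaction energy in electronic energy between the minima at the two ends of the path at ωB97M-V/def2-TZVP//B3LYP-D3(BJ)/def2-SVP in the gas phase that comes to 9.3 kcal/mol. The step has a 44.3 kcal/mol barrier in electronic energy above the minimum at the reactant end of the path at ωB97M-V/def2-TZVP//B3LYP-D3(BJ)/def2-SVP in the gas phase. As to that height, the blind forecast of 37.0 kcal/mol for the barrier in electronic energy above the minimum at the reactant end of the path at ωB97M-V/def2-TZVP//B3LYP-D3(BJ)/def2-SVP in the gas phase lies 7.3 kcal/mol under the calculated value.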